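Let us put on the board what the forecaster could see, and what it could not. It had the two drawn structures, the reactant `C#[C:2][C:1](=O)[C:3](O)=[CH2:4]` and the product `C#[C:2][C:3]1(O)[C:1](=O)[CH2:4]1`, the list of bonds that change, and the method. It had no number from the calculation.

We read the drawings ourselves. In the reactant C1 is the carbonyl carbon; it carries the ethynyl carbon C2 and is bonded to C3. C3 bears the hydroxyl group and a double bond to the methylene carbon C4. In the product C1, C3 and C4 make a three-membered ring, and the ethynyl group stands on C3 beside the hydroxyl group. Between the two drawings C1-C4 forms, C3-C2 forms, C1-C2 breaks, and C3-C4 drops to a single bond. The reacting atoms C1, C2, C3 and C4 form a ring of four atoms at the saddle point.

Now the forecast. The forecaster reasoned that the reactant is stabilised by conjugation between its double bond, its carbonyl group and its triple bond. It reasoned that the product locks a carbonyl group into a small ring, so it expected the product to lie above the reactant in energy. From this the forecaster concluded that the transition state would look like the product. The forecaster thought the hydroxyl group would push electron density toward C4, and it expected this to help C4 attack C1. The new ring bond C1-C4 was therefore expected to be fairly advanced at the transition state. The forecaster pictured the ethynyl group as a good migrating group that could bridge C1 and C3 with partial bonding to both. The migrating carbon was expected to be still bridging, with C3-C2 the longer of the two new bonds. For the barrier, the forecaster argued that conjugation would be lost and a small ring built in a neutral closed-shell molecule without a medium to help, and it expected a price for that.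

We turn to the saddle point of the calculation and ask where the four atoms stand. The geometry there shows lengths of 2.34 Å for C1-C4 and 1.77 Å for C3-C2 and 1.81 Å for C1-C2 at the transition state. To ask how much bonding goes with these distances we need a convention: bond orders are Wiberg bond orders in the IAO basis and charges are IAO charges, at B3LYP-D3(BJ)/def2-SVP on the data set's geometries. For the two new bonds, the bond order of C3-C2 at the transition state, 0.54, is larger than that of C1-C4, 0.30. The breaking bond shows a C1-C2 bond order of 0.46 at the transition state, and the former double bond shows a C3-C4 bond order of 1.18. On how far each new bond has changed: C1-C4 has made 27% of its change in bond order, and C3-C2 has made 51% of its change in bond order. For the breaking bond, C1-C2 has made 57% of its change in bond order. Over the set, on average the three forming and breaking bonds stand at 45% of their change in bond order. The charges at the two ends of the ring bond are 0.40 e on C1 and -0.51 e on C4.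

Next, how high does this saddle point lie? A word on conventions: unless something else is named, an energy here is an electronic energy at B3LYP-D3/TZVP in the gas phase, and a barrier is counted from the reactant as the data set optimised it on its own. Bond orders and charges are ours, at B3LYP-D3(BJ)/def2-SVP on the geometries of the RGD1 data set; the energies are that set's own, at B3LYP-D3/TZVP; the set assigned the saddle point to this reaction with a trained classifier, and it reports no path followed from it at a DFT level. For the forward direction the calculation gives a 90.7 kcal/mol barrier in electronic energy at B3LYP-D3/TZVP in the gas phase (above the reactant as the data set optimised it on its own). Between the two sides it gives a 26.9 kcal/mol reaction energy in electronic energy at B3LYP-D3/TZVP in the gas phase (between the molecules of the two sides, each as the data set optimised it on its own). For the way back it gives a reverse barrier in electronic energy at B3LYP-D3/TZVP in the gas phase (above the product as the data set optimised it on its own) that comes to 63.8 kcal/mol.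

Now we go through the items one by one. On the ring bond: the blind forecast of 1.85 Å for C1-C4 at the transition state is 0.49 Å shorter than the calculated value. On the bond to the migrating carbon: the forecast of 1.95 Å for C3-C2 is 0.18 Å longer than the calculated value. On the character of the saddle point: the blind forecast that the transition state would be late does not hold: this is a central transition state. On the height: the blind forecast of 46.0 kcal/mol for the barrier in electronic energy at B3LYP-D3/TZVP in the gas phase (above the reactant as the data set optimised it on its own) lies 44.7 kcal/mol under the calculated value.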